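`c1coc(-[c:6]2[n:7][n:2][cH:5][n:3][n:4]2)c1.C[C:10]#[CH:11]`

C6-C10 and C5-C11 are the bonds to be made in `c1coc(-[c:6]2[n:7][n:2][cH:5][n:3][n:4]2)c1.C[C:10]#[CH:11]>>C[C:10]1=[CH:11][C@H:5]2[N:2]=[N:7][C@:6]1(c1ccco1)[N:4]=[N:3]2`, but what else has to change, and what does the step come to?

As drawn, from left to right, this step is a Diels-Alder reaction of an azine with an alkyne.

Start with the two molecules on the left. The azine is `c1coc(-[c:6]2[n:7][n:2][cH:5][n:3][n:4]2)c1`, a tetrazine: a six-membered ring of four nitrogens and two carbons, and those two carbons are C5 and C6. C6 bears a furan ring and C5 bears a hydrogen. The alkyne is `[CH:11]#[C:10]C`, propyne: C10 bears a methyl group and C11 bears a hydrogen. The drawing pairs the ends in one way: the methyl-bearing C10 is bonded to the furan-bearing C6, and the hydrogen-bearing C11 is bonded to the hydrogen-bearing C5. On the right stands a single molecule, `C[C:10]1=[CH:11][C@H:5]2[N:2]=[N:7][C@:6]1(c1ccco1)[N:4]=[N:3]2`, in which C5 and C6 are bridgehead carbons linked by three bridges of two atoms each. The drawing cuts no link between two atoms; what is lost is bond type. C10-C11 is a triple bond in the alkyne and a double bond in the product. C6-N4, C6-N7, N3-C5 and N2-C5 each drop to a single bond. N4-N3 and N7-N2 each rise to a double bond.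

A reaction energy here is the product side's energy less the reactant side's, taken between the separate, relaxed molecules of the two sides; throughout this class two molecules become one; everything here is at B3LYP-D3(BJ)/def2-SVP in the gas phase, the geometries and harmonic frequencies too; each species counts as an ideal gas at 1 atm, 298.15 K; what is called the entropy term is minus the temperature times the change of entropy: plus where entropy is lost, minus where it is gained. A correction of +16.0 kcal/mol leads from this step's reaction energy of -35.5 kcal/mol in electronic energy to -19.5 kcal/mol in free energy. By itself the entropy term is +13.9 kcal/mol: of two molecules' translation and rotation only one molecule's is left in the product; zero-point energy and thermal enthalpy make up the other +2.1 kcal/mol of the correction. Over all 30,148 computed steps in which two molecules become one, whatever their class, none larger than 28 non-hydrogen atoms, the middle one of the corrections is +18.1 kcal/mol; four in five stay between +16.0 kcal/mol and +19.8 kcal/mol; so the rule by the count of molecules reads, for a step of no known class: its electronic reaction energy plus 18.1 kcal/mol, with 2.1 kcal/mol as the margin. The margin is too narrow for some kinds of joining, though, whose correction is only about 15 kcal/mol. Within the class, over 182 counted steps, the correction has its median at +17.7 kcal/mol; +15.7 kcal/mol to +19.3 kcal/mol holds four of five; the step told here stands inside that range. To estimate the reaction energy in free energy of a further step of this class, add 17.7 kcal/mol to its electronic reaction energy and allow a margin of 2.0 kcal/mol, and at least four in five of the counted corrections lie that near the median; the margins told here describe the correction's spread, not the reaction energy's accuracy. For this step the count of molecules alone leads to -17.4 kcal/mol, the calculation to -19.5 kcal/mol: a gap of 2.1 kcal/mol, inside the count's margin of 2.1 kcal/mol. By the class's rule the estimate is -35.5 kcal/mol plus 17.7 kcal/mol, or -17.8 kcal/mol: a gap of 1.7 kcal/mol to the computed -19.5 kcal/mol, inside that rule's margin of 2.0 kcal/mol; on this step the class's rule is the closer of the two.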